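The question asks what the barrier of the step `C[CH:2]=[N+:3]=[N-:6].C1CC1[C:8]#[CH:7]>>C[C@H:2]1[N:3]=[N:6][CH:7]=[C:8]1C1CC1` is, and what becomes of that number when the kind of energy and the level of theory are changed.

On the left, C2 carries a methyl group and one hydrogen and is doubly bonded to N3, the central nitrogen of the diazo unit, whose terminal atom is N6. On the alkyne, C8 carries the cyclopropyl group and C7 carries one hydrogen. Two bonds form, C2-C8 and N6-C7, while C2-N3 drops to a single bond and C7-C8 drops from a triple to a double bond. The ring of the product holds five atoms: C2, N3, N6, C7 and C8. The step drawn here, read from left to right, is a 1,3-dipolar cycloaddition of a diazo compound to an alkyne.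

The forecaster reasoned that the methyl group on C2 should make the diazo carbon more nucleophilic. The forecaster judged that the cyclopropyl group on C8 would activate the alkyne only weakly. From these two groups one would expect a barrier a little below that of the parent diazo compound. The forecaster reasoned that two pi bonds would give way to two new single bonds. It expected the five-membered ring to cost little energy. It concluded that the reaction should run strongly downhill.

For the numbers from here on, unless something else is named, barriers are counted from the separated molecules and given in electronic energy, in the gas phase, at ωB97M-V/def2-TZVP//B3LYP-D3(BJ)/def2-SVP. The calculation finds a barrier of 15.5 kcal/mol above the separated molecules, in electronic energy at ωB97M-V/def2-TZVP//B3LYP-D3(BJ)/def2-SVP in the gas phase. The blind forecast of 15.0 kcal/mol for the barrier in electronic energy above the separated molecules at ωB97M-V/def2-TZVP//B3LYP-D3(BJ)/def2-SVP in the gas phase proved 0.5 kcal/mol too low, which counts as a hit.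

Now the kinds of energy, starting from that bare electronic value. The first correction yields a barrier of 16.7 kcal/mol above the separated molecules, in electronic energy with zero-point energy at ωB97M-V/def2-TZVP//B3LYP-D3(BJ)/def2-SVP in the gas phase. The next kind offers a barrier of 16.1 kcal/mol above the separated molecules, in enthalpy at ωB97M-V/def2-TZVP//B3LYP-D3(BJ)/def2-SVP in the gas phase. The move to free energy opens with a barrier of 28.9 kcal/mol above the separated molecules, in free energy (harmonic, 1 atm) at ωB97M-V/def2-TZVP//B3LYP-D3(BJ)/def2-SVP in the gas phase. A separate treatment of the low modes gives a barrier of 29.3 kcal/mol above the separated molecules, in free energy (low modes after Grimme, 1 atm) at ωB97M-V/def2-TZVP//B3LYP-D3(BJ)/def2-SVP in the gas phase.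

The standard state is the fixed pressure or concentration of each species to which a free energy is referred, and for dissolved molecules that reference is a concentration. On that footing the harmonic treatment gives a barrier of 27.0 kcal/mol above the separated molecules, in free energy (harmonic, 1 M) at ωB97M-V/def2-TZVP//B3LYP-D3(BJ)/def2-SVP in the gas phase. The low-mode treatment on the same footing gives a barrier of 27.4 kcal/mol above the separated molecules, in free energy (low modes after Grimme, 1 M) at ωB97M-V/def2-TZVP//B3LYP-D3(BJ)/def2-SVP in the gas phase.

Now the same geometries at other levels. Side by side, the barrier in electronic energy above the separated molecules in the gas phase, always with the saddle point and the minima on both sides as optimised at B3LYP-D3(BJ)/def2-SVP, comes to 12.6 kcal/mol at B3LYP-D3(BJ)/def2-SVP, 17.0 kcal/mol at M06-2X/def2-TZVP, 15.1 kcal/mol at ωB97X-D/def2-SVP, 17.4 kcal/mol at ωB97X-D/def2-TZVP and 15.5 kcal/mol at ωB97M-V/def2-TZVP. Against the level of the geometries themselves, going from B3LYP-D3(BJ)/def2-SVP to M06-2X/def2-TZVP//B3LYP-D3(BJ)/def2-SVP, in electronic energy in the gas phase, raises the barrier, counted from the separated molecules, by 4.4 kcal/mol. In the same way, going from B3LYP-D3(BJ)/def2-SVP to ωB97X-D/def2-SVP//B3LYP-D3(BJ)/def2-SVP, in electronic energy in the gas phase, raises the barrier, counted from the separated molecules, by 2.5 kcal/mol. The remaining comparison is this one: going from B3LYP-D3(BJ)/def2-SVP to ωB97X-D/def2-TZVP//B3LYP-D3(BJ)/def2-SVP, in electronic energy in the gas phase, raises the barrier, counted from the separated molecules, by 4.8 kcal/mol.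

Last comes where the step leads. The step has a reaction energy that comes to -51.8 kcal/mol between the minima at the two ends of the path, in electronic energy at B3LYP-D3(BJ)/def2-SVP in the gas phase. The step also has a reaction energy that comes to -55.4 kcal/mol between the minima at the two ends of the path, in electronic energy at ωB97M-V/def2-TZVP//B3LYP-D3(BJ)/def2-SVP in the gas phase. The two sides show a reaction energy that comes to -58.3 kcal/mol between the separate, relaxed molecules of the two sides, in electronic energy at ωB97M-V/def2-TZVP//B3LYP-D3(BJ)/def2-SVP in the gas phase. The blind forecast of -41.0 kcal/mol for the reaction energy in electronic energy between the separate, relaxed molecules of the two sides at ωB97M-V/def2-TZVP//B3LYP-D3(BJ)/def2-SVP in the gas phase proved 17.3 kcal/mol too high.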